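In `CC[C:1]1=[CH:8][C@@H:3](C)[C:6](=[O:7])[CH2:5]1>>CC[C:1](/[CH:8]=[CH:3]\C)=[CH2:5].[C-:6]#[O+:7]` the bonds to break are C3-C6 and C5-C6, and no new link between two separate atoms has to be made. Everything else is a change of order among bonds already there.

Start with the ketone as drawn. It is a ring of five carbons, C1, C8, C3, C6 and C5, with a ketone at C6 and one ring double bond between C1 and C8. C1 carries the ethyl group, C3 carries the methyl group and a hydrogen, and C5 is a plain methylene between C1 and the carbonyl carbon. The carbonyl carbon is held in the ring by exactly two bonds, and those are the two that go.

Once both are cut, C6 departs with O7 as its sole partner, and that pair is carbon monoxide, `[C-:6]#[O+:7]`. C6-O7 goes from the double bond of the ketone to a triple bond, drawn with a formal charge on each atom. The four ring carbons left behind, C5, C1, C8 and C3, make up an open chain, `[CH2:5]=[C:1](/[CH:8]=[CH:3]\C)CC`. C1-C5 rises to a double bond, which turns C5 into a terminal methylene. C3-C8 rises to a double bond, and C8-C1 drops to a single bond. The one double bond of the ring has thus become two double bonds on either side of a single bond, a conjugated diene.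

C1 keeps its ethyl group and C3 keeps its methyl group. C3 is a stereocentre in the ketone and an alkene carbon in the diene, so the stereocentre is gone. The C3-C8 double bond is drawn cis, with the methyl group and C1 on the same side. The carbon count is eight in the ketone, seven in the diene and one in carbon monoxide.

How high is the barrier to pulling carbon monoxide out of this ring?

Energies are electronic, at B3LYP-D3(BJ)/def2-SVP; the barrier is counted from the minimum at the reactant end of the path; each number in a solvent rests on single points at the gas-phase geometries and is set against the gas phase; 0.5 kcal/mol or less counts as about the same.

For this loss of carbon monoxide the calculation gives a barrier of 56.9 kcal/mol in the gas phase.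

The departing carbon, C6, is bonded to O7 in both the ketone and the small product.

Acetonitrile raises the barrier by 2.2 kcal/mol in the conductor-like model and raises it by 3.5 kcal/mol in SMD.

Toluene raises the barrier by 1.2 kcal/mol in the conductor-like model and raises it by 2.6 kcal/mol in SMD.

Acetonitrile leaves the barrier 1.0 kcal/mol above where toluene leaves it, both in the conductor-like model.

The charges are IAO charges.

The labelled atoms are the five ring carbons C1, C3, C5, C6 and C8 and the carbonyl oxygen O7; at them C3-C6 and C5-C6 break, C3-C8 rises to a double bond, C1-C5 rises to a double bond, C8-C1 drops to a single bond, and C6-O7 becomes the triple bond of carbon monoxide.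

Signs aside, the labelled atoms bear 0.41 e less charge at the transition state than at the reactant end of the path.

Of every 100 steps computed alike whose labelled atoms bear over 0.10 e less charge, signs aside, at the transition state, acetonitrile in the conductor-like model lowers the barrier in 31, leaves it about the same in 38 and raises it in 31: this step is one of the 31 with the higher barrier; in SMD acetonitrile raises this step's barrier.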